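`[N-:5]=[N+:6]=[O:9].CC(=O)[C:7]1=[CH:2]C(=O)C=CC1=O`

The bonds of this step change within a ring of five atoms at the saddle point: N5, N6 and O9 of `[N-:5]=[N+:6]=[O:9]`, and C7 and C2 of `CC(=O)[C:7]1=[CH:2]C(=O)C=CC1=O`. The drawn structures fix what has to happen. O9-C2 forms and N5-C7 forms, so the three-atom chain of the one molecule is joined at both ends to the two carbons of the other, and the product `CC(=O)[C@@:7]12C(=O)C=CC(=O)[C@@H:2]1[O:9][N:6]=[N:5]2` carries a new five-membered ring fused to the six-membered ring already present. Within that chain O9-N6 drops to a single bond. Between the two carbons C2-C7 drops to a single bond as well. C7 bears the acetyl group, and C2 bears a hydrogen; each of them stands next to a ring carbonyl group. At the saddle point a carbonyl group conjugated with the reacting C2-C7 double bond is s-cis to that bond.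

Two questions remain that the drawing leaves open. How high is the barrier of this ring closure, and on which side of zero does the reaction energy lie? A further question belongs to any such case: how far does each number depend on the level at which the energy is evaluated? All structures, the saddle point and the minima on both sides, were optimised at a single level, and every other level enters as a single-point energy on those structures. As for the convention, barriers are counted from the separated molecules; unless something else is named they are given in electronic energy, in the gas phase, at B3LYP-D3(BJ)/def2-SVP.

At the geometry's own level the calculation finds a barrier of 24.6 kcal/mol in electronic energy above the separated molecules at B3LYP-D3(BJ)/def2-SVP in the gas phase. The same treatment yields a reaction energy in electronic energy between the separate, relaxed molecules of the two sides at B3LYP-D3(BJ)/def2-SVP in the gas phase that comes to 3.8 kcal/mol.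

The second level keeps the basis set of the optimisation. For the ring closure it gives a barrier of 24.1 kcal/mol in electronic energy above the separated molecules at PBE0-D3(BJ)/def2-SVP//B3LYP-D3(BJ)/def2-SVP in the gas phase. Set against the starting value, going from B3LYP-D3(BJ)/def2-SVP to PBE0-D3(BJ)/def2-SVP//B3LYP-D3(BJ)/def2-SVP, in electronic energy in the gas phase, moves the barrier, counted from the separated molecules, by 0.5 kcal/mol, which counts as about the same. Its companion quantity is a reaction energy in electronic energy between the separate, relaxed molecules of the two sides at PBE0-D3(BJ)/def2-SVP//B3LYP-D3(BJ)/def2-SVP in the gas phase that comes to -1.3 kcal/mol.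

The two remaining levels share another basis set. One of them returns a barrier of 27.9 kcal/mol in electronic energy above the separated molecules at ωB97M-V/def2-TZVP//B3LYP-D3(BJ)/def2-SVP in the gas phase, and going from B3LYP-D3(BJ)/def2-SVP to ωB97M-V/def2-TZVP//B3LYP-D3(BJ)/def2-SVP, in electronic energy in the gas phase, raises the barrier, counted from the separated molecules, by 3.3 kcal/mol. Here the two sides of the equation are separated by a reaction energy in electronic energy between the separate, relaxed molecules of the two sides at ωB97M-V/def2-TZVP//B3LYP-D3(BJ)/def2-SVP in the gas phase that comes to -1.9 kcal/mol.

For the other, the computed result is a barrier of 32.1 kcal/mol in electronic energy above the separated molecules at ωB97X-D/def2-TZVP//B3LYP-D3(BJ)/def2-SVP in the gas phase. The balance of the step appears as a reaction energy in electronic energy between the separate, relaxed molecules of the two sides at ωB97X-D/def2-TZVP//B3LYP-D3(BJ)/def2-SVP in the gas phase that comes to 3.2 kcal/mol. Relative to the level of the geometry, going from B3LYP-D3(BJ)/def2-SVP to ωB97X-D/def2-TZVP//B3LYP-D3(BJ)/def2-SVP, in electronic energy in the gas phase, raises the barrier, counted from the separated molecules, by 7.5 kcal/mol.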